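The bonds that have to change stand in `O=[C:2]1[CH2:5][CH2:3][C@@H:7]1O>>[CH2:5]=[CH2:3].O=[C:2]=[CH:7]O`: C7-C3 and C5-C2 break, while C7-C2 and C3-C5 rise to double bonds. The class of this step gathers steps that start from one molecule, drawn from two public data sets and recomputed alike, in each of which, as here, two carbon-carbon bonds break and two carbon-carbon single bonds become double bonds. The class takes in which changing bonds share an atom and leaves out all else in a structure; in size the members go up to 10 non-hydrogen atoms. The reactant `O=[C:2]1[CH2:5][CH2:3][C@@H:7]1O` is a hydroxycyclobutanone, with a four-membered carbon ring made up of C2, C5, C3 and C7. C2 is the carbonyl carbon; it bears the ketone oxygen and has ring bonds to C5 and C7. C5 and C3 are methylene groups, each with two hydrogens, joined to each other by a single bond. C7 is the stereocentre of the molecule; it carries a hydroxyl group and one hydrogen and stands between C3 and C2. The two bonds that break lie opposite each other in the ring, and C7-C2 and C3-C5 are its other two sides. At the saddle point the reacting atoms form a ring of four atoms. The single molecule comes apart into two products. One is ethene, `[CH2:5]=[CH2:3]`, whose C3-C5 double bond is new. The other is hydroxyketene, `O=[C:2]=[CH:7]O`, in which C2 bears the oxygen and a new double bond to C7, while C7 bears the hydroxyl group and one hydrogen. Geometries from B3LYP-D3(BJ)/def2-SVP; on them electronic energies in the gas phase, barriers from the minimum at the reactant end of the path. 48.9 kcal/mol at M06-2X/def2-TZVP, 51.3 kcal/mol at ωB97M-V/def2-TZVP: this step's barrier moves by +2.4 kcal/mol between the two. That move has a median of +2.1 kcal/mol in its class (67 steps computed alike) and runs from -0.6 kcal/mol to +3.0 kcal/mol in eight of ten: this step lies inside that span. Here the allowance outweighs the class's median move, +2.1 kcal/mol; for a next step computed alike expect the barrier at ωB97M-V/def2-TZVP within 2.7 kcal/mol of its barrier at M06-2X/def2-TZVP plus the class's median: in the class itself that held for eight of ten or more of the steps. Left as it stands, this step's 48.9 kcal/mol at M06-2X/def2-TZVP lies 2.4 kcal/mol from its barrier at ωB97M-V/def2-TZVP; adding the median gives 51.0 kcal/mol and leaves 0.3 kcal/mol: within the allowance. This step is one of the 67 steps counted.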